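The forecaster in this case saw the structures of the reacting molecules, the bonds that change, the level of theory, the medium and what was asked. It saw no number from the calculation. Energies, distances and bond orders at the transition state all lay outside its view. The discussion below sets its reasoning beside the calculated values, item by item, and it concerns this single case.

The reaction as drawn is `[BH3-:8][NH3+:6].C1CC([C:4](C2CC2)=[O:7])C1>>[BH2:8][NH2:6].C1CC([C@@H:4](C2CC2)[OH:7])C1`. As drawn, from left to right, this step is a transfer of two hydrogens from an amine borane to a carbonyl group. Partner A is `[BH3-:8][NH3+:6]`, which bears H6, N6, B8 and H8, and partner B is `[O:7]=[C:4](C1CCC1)C1CC1`, which bears C4 and O7. In partner A, N6 carries H6 and B8 carries H8, and B8 and N6 are bonded to each other. In partner B, C4 is doubly bonded to O7 and bears a cyclopropyl ring and a cyclobutyl ring. Two bonds form, H6-O7 and H8-C4, and two break, H6-N6 and B8-H8. C4-O7 drops to a single bond.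

The forecaster began with the substituents on C4. It reasoned that the cyclopropyl group would donate into the carbonyl group and make C4 less electrophilic. Both rings were expected to obstruct the boron hydride on its approach to C4. The forecaster reasoned that these two effects would push the barrier upward.

For the geometry, the forecaster argued that the transfer of H8 to C4 would be the driving component, because the B8-H8 bond should be weak and polarised toward hydrogen. The H6-N6 bond was thought to be strong. The forecaster reasoned that H6 would move only once negative charge built on O7. H8 should therefore stand roughly midway between B8 and C4. H6 should stay closer to N6 than to O7 and should already be clearly engaged with O7. From this picture the forecaster inferred a definite length for each forming bond. The forecaster concluded that an exothermic step with one transfer lagging would have a central transition state.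

The calculation locates a saddle point with a single imaginary frequency of 887i cm-1. The energies come first, and barriers are counted from the separated molecules; unless something else is named they are given in electronic energy, in the gas phase, at ωB97M-V/def2-TZVP//B3LYP-D3(BJ)/def2-SVP. Keeping the structures of the saddle point and of the minima on both sides as B3LYP-D3(BJ)/def2-SVP gave them, the barrier in electronic energy above the separated molecules in the gas phase is 5.2 kcal/mol at B3LYP-D3(BJ)/def2-TZVP, 4.4 kcal/mol at M06-2X/6-31G(d), 2.1 kcal/mol at ωB97X-D/def2-SVP and 6.8 kcal/mol at ωB97M-V/def2-TZVP. The blind forecast of 27.0 kcal/mol for the barrier in electronic energy above the separated molecules at ωB97M-V/def2-TZVP//B3LYP-D3(BJ)/def2-SVP in the gas phase came out 20.2 kcal/mol too high. For the step as a whole, the calculation arrives at a -16.4 kcal/mol reaction energy in electronic energy between the separate, relaxed molecules of the two sides at ωB97M-V/def2-TZVP//B3LYP-D3(BJ)/def2-SVP in the gas phase.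

Two further quantities describe the encounter of the partners at the transition state. The electronic distortion energy of partner B at B3LYP-D3(BJ)/def2-SVP in the gas phase, 15.6 kcal/mol, is smaller than that of partner A, 23.0 kcal/mol. Set against that distortion stands an electronic interaction energy of -37.8 kcal/mol between the two distorted partners at the transition state at B3LYP-D3(BJ)/def2-SVP in the gas phase. The frontier orbitals of the partners come next, and the gap from the HOMO of partner A to the LUMO of partner B at B3LYP-D3(BJ)/def2-SVP, 6.9 eV, and the gap from the HOMO of partner B to the LUMO of partner A at B3LYP-D3(BJ)/def2-SVP, 6.9 eV, are about the same. The electron count of each partner can also be followed, and the charges are IAO charges and the bond orders are of Wiberg's kind, in the IAO basis, at B3LYP-D3(BJ)/def2-SVP. Partner A has given up 0.24 e of charge at the transition state, and partner B has taken up 0.24 e of charge at the transition state.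

The geometry of the forming bonds can now be read atom by atom. The path finishes at C4 with an H8-C4 distance of 1.11 Å at the product end of the path, and its transition state has an H8-C4 distance of 1.39 Å at the transition state. The forecast of 1.50 Å for H8-C4 came out 0.11 Å too long. At O7 the path finishes with an H6-O7 distance of 0.97 Å at the product end of the path, and its transition state has an H6-O7 distance of 1.32 Å at the transition state. The forecast of 1.45 Å for H6-O7 came out 0.13 Å too long. The two breaking bonds can be read in the same way. Partner A enters with an H6-N6 distance of 1.04 Å at the reactant end of the path and a B8-H8 distance of 1.23 Å. Its transition state shows an H6-N6 distance of 1.18 Å at the transition state and a B8-H8 distance of 1.36 Å.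

Distances alone leave open how far each bond has come, and the bond orders speak to that question. The two forming bonds show H6-O7 with a bond order of 0.33 and H8-C4 with a bond order of 0.41. The bond order of H6-N6 at the transition state, 0.56, and that of B8-H8, 0.52, are about the same. Measured against the ends of the path, H6-O7 has covered 34% of the way to its product bond order at the transition state, and H8-C4 has covered 44% of the way to its product bond order. For the two breaking bonds, H6-N6 has covered 33% of the way to its product bond order, and B8-H8 has covered 47% of the way to its product bond order. Each hydrogen can then be followed on its own. H6-O7 and H6-N6 are about equally far along at the transition state, and B8-H8 and H8-C4 are about equally far along at the transition state. Along the path H6-O7 and H6-N6 change together. Along the path the bonds change in one stage. On average the four forming and breaking bonds stand at 40% of their change in bond order at the transition state. Concerning the place of the saddle point on the path, the blind forecast that the transition state would be central does not hold: the transition state is early.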